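Start with what the drawing puts at the reacting atoms: the reactant `FC(F)(F)[C:3]#[N+:6][S-:4]` has a trifluoromethyl group on C3, and the reactant `CO[C@@H](C)[CH:1]=[O:8]` has a stereocentre bearing a methoxy group and a methyl group right next to the aldehyde carbon C1. On the right of the arrow stands the product `CO[C@@H](C)[C@@H:1]1[S:4][N:6]=[C:3](C(F)(F)F)[O:8]1`. As drawn, from left to right, this step is a 1,3-dipolar cycloaddition of a nitrile sulfide to a carbonyl group.

In the nitrile sulfide, C3, N6 and S4 make up the reacting unit, drawn with a formal positive charge on N6 and a formal negative charge on S4. In the aldehyde, the reacting part is the carbonyl group, C1 and O8. The product is one neutral molecule built on a five-membered ring of one oxygen, one sulfur, one nitrogen and two carbons.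

Two new bonds appear on the product side. C3-O8 forms, joining the aldehyde oxygen to the carbon that bears the trifluoromethyl group. S4-C1 forms, joining the sulfur to the aldehyde carbon. No link between two atoms is gone altogether; what disappears is part of two multiple bonds. O8-C1 drops to a single bond. C3-N6 is drawn triple on the left and double on the right. The formal charges on N6 and S4 are gone from the drawing. C1 is a new stereocentre, drawn with a defined configuration in the product, and it stands directly beside the methoxy-bearing stereocentre.

Throughout this class two molecules become one; a single level serves throughout, B3LYP-D3(BJ)/def2-SVP in the gas phase, for geometries and harmonic frequencies too; a reaction energy here is the product side's energy less the reactant side's, taken between the separate, relaxed molecules of the two sides; each species counts as an ideal gas at 1 atm, 298.15 K. This step's reaction energy is -41.7 kcal/mol in electronic energy and -23.5 kcal/mol in free energy: a correction of +18.2 kcal/mol. By itself the entropy term is +15.4 kcal/mol: of two molecules' translation and rotation only one molecule's is left in the product; beside the entropy term stands +2.8 kcal/mol of zero-point energy and thermal enthalpy. Over all 22,021 computed steps in which two molecules become one, whatever their class, none larger than 28 non-hydrogen atoms, the median correction is +18.1 kcal/mol, four in five from +16.1 kcal/mol to +19.7 kcal/mol; a step of an unknown class can go by this: add 18.1 kcal/mol to its electronic reaction energy, give or take 2.0 kcal/mol. That count is mostly of cycloadditions, though, and a whole class of any kind can lie outside its margin, often at about 15 kcal/mol. For the 63 steps counted in this class alone the correction has a median of +17.1 kcal/mol and spans +15.7 kcal/mol to +18.1 kcal/mol in four cases of five; this step's own correction lies over that range. The reaction energy in free energy of a further step of this class is estimated by its electronic reaction energy plus 17.1 kcal/mol, the margin being 1.4 kcal/mol (how far that range reaches from its median); a margin here is on the correction alone, not on the reaction energy's own accuracy. For this step the count of molecules alone leads to -23.6 kcal/mol, the calculation to -23.5 kcal/mol: a gap of 0.1 kcal/mol, inside the count's margin of 2.0 kcal/mol. The class's rule yields -41.7 kcal/mol plus 17.1 kcal/mol, that is -24.6 kcal/mol, and leaves 1.1 kcal/mol to the computed -23.5 kcal/mol: inside the class's margin of 1.4 kcal/mol; on this step the rule by the count of molecules is the closer of the two; a step beyond the end of the class's range that lies nearer the median can still lie inside the class's margin, which is that range's longer side. On the same geometries the more reliable ωB97M-V/def2-TZVP gives this step an electronic reaction energy of -50.4 kcal/mol.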